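`C/[N:3]=[N+:9](\C)[N-:4]C(=O)C(F)(F)F.Cl[C:6]#[CH:8]>>C[N:3]1[N:9](C)[N:4](C(=O)C(F)(F)F)[CH:8]=[C:6]1Cl`

`CC(C)[N-:4]/[N+:9](C)=[N:3]/C.Cl[C:6]#[CH:8]>>CC(C)[N:4]1[N:9](C)[N:3](C)[C:6](Cl)=[CH:8]1`

Read from left to right, both reactions drawn here are of one class: each is a 1,3-dipolar cycloaddition of an azimine to an alkyne.

The single change between the two structures is the group on N4: the trifluoroacetyl member carries a trifluoroacetyl group there, the isopropyl member an isopropyl group. Everything else in the drawings is identical. The azimine in each is a chain of three nitrogens. N3 carries a methyl group and a double bond to N9; N9 carries a second methyl group and a formal positive charge; N4 carries the formal negative charge. The alkyne is chloroacetylene in both: C6 bears the chlorine, C8 bears a hydrogen, and the two are joined by a triple bond. In both reactions N3-C6 forms and N4-C8 forms, so the two ends of the nitrogen chain close onto the two alkyne carbons. No bond breaks as drawn. N3-N9 drops to a single bond, and C6-C8 drops from a triple to a double bond. The changed group sits directly on N4, an atom that takes one of the new bonds. Each product is a neutral ring of five atoms, running N3, N9, N4, C8, C6, with the chlorine on C6, a hydrogen on C8, methyl groups on N3 and N9, and the trifluoroacetyl or isopropyl group on N4.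

The numbers compared are electronic energies in the gas phase; at 1.0 kcal/mol or less a gap counts as too close to call; the two barriers have the same kind of zero: the separated molecules; both levels use one set of geometries, optimised at B3LYP-D3(BJ)/def2-SVP.

At B3LYP/def2-SVP the calculation gives 14.7 kcal/mol for the trifluoroacetyl member and 19.6 kcal/mol for the isopropyl member; between the two lies a gap of 4.9 kcal/mol, the trifluoroacetyl member being the lower.

The barriers at B3LYP-D3(BJ)/def2-SVP are 6.3 kcal/mol for the trifluoroacetyl member and 10.8 kcal/mol for the isopropyl member; between the two lies a gap of 4.5 kcal/mol, the trifluoroacetyl member being the lower.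

Going from B3LYP/def2-SVP to B3LYP-D3(BJ)/def2-SVP, the barrier of the trifluoroacetyl member moves by -8.4 kcal/mol, that of the isopropyl member by -8.8 kcal/mol; the isopropyl member's barrier less the trifluoroacetyl member's makes a gap of +4.9 kcal/mol before the change and of +4.5 kcal/mol after, a move of 0.4 kcal/mol.

Among 354 counted pairs that 297 reactions of the class form, a gap moves by 0.4 kcal/mol in the median where a barrier moves by 8.6 kcal/mol (sizes alone), and by 0.8 kcal/mol or less in eight pairs of ten; where the gap is called at B3LYP/def2-SVP, in 214 pairs, the order holds at B3LYP-D3(BJ)/def2-SVP in 196, turns in 2 and is too close to call in 16; this pair is one of those counted.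

Where a further pair of the class comes in, the gap at B3LYP/def2-SVP carries over to B3LYP-D3(BJ)/def2-SVP as it is, within 0.8 kcal/mol in eight cases of ten; the barriers themselves move at least twice as far: 8.6 kcal/mol in the median against 0.4 kcal/mol; the 0.8 kcal/mol comes from the spread of the gaps' moves and says nothing of the error of either level.

The gap of this pair moves by 0.4 kcal/mol, which lies within the 0.8 kcal/mol that covers eight cases of ten; the pair's order holds: the trifluoroacetyl member has the lower barrier at B3LYP/def2-SVP and at B3LYP-D3(BJ)/def2-SVP.

How often such an estimate holds was counted on some computed cases of the class; for further cases it may hold less often.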